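`C/[C:5](=[CH:4]/[C:3](C(F)(F)F)=[O:6])[O:7][C:2](=O)c1ccc(Br)cc1`

I start at the reacting atoms. C2 is an acyl carbon carrying a bromophenyl ring, and it sits on O7. O7 sits on C5, which also carries a methyl group and is double-bonded to C4. C4 bears one hydrogen and is joined to C3. C3 carries the trifluoromethyl group and is double-bonded to O6.

Here is the step as drawn: `C/[C:5](=[CH:4]/[C:3](C(F)(F)F)=[O:6])[O:7][C:2](=O)c1ccc(Br)cc1>>C[C:5](/[CH:4]=[C:3](/C(F)(F)F)[O:6][C:2](=O)c1ccc(Br)cc1)=[O:7]`.

As drawn, from left to right, this step is a 1,5-shift of an acyl group between the two oxygens of an enol ester of a 1,3-dicarbonyl compound.

I compare the two sides. C2 leaves O7 and arrives on O6, so O6-C2 forms and O7-C2 breaks. One bond forms and one breaks. The drawing also moves the double bonds: C3-C4 rises to a double bond, and C5-O7 rises to a double bond. O6-C3 drops to a single bond, and C4-C5 drops to a single bond.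

Now my questions. How high is the saddle point? How does that height depend on the kind of energy I quote? From which point do I count it? Where does the step lead?

I fix my convention now. Unless something else is named, an energy here is an electronic energy at ωB97M-V/def2-TZVP on geometries from B3LYP-D3(BJ)/def2-SVP in the gas phase, and a barrier is counted from the reactant at its lowest located minimum.

I begin with the bare electronic energy, and the calculation gives an 18.0 kcal/mol barrier in electronic energy above the reactant at its lowest located minimum at ωB97M-V/def2-TZVP//B3LYP-D3(BJ)/def2-SVP in the gas phase.

Next comes the vibrational ground level. With zero-point energy included, I have a 17.1 kcal/mol barrier in electronic energy with zero-point energy above the reactant at its lowest located minimum at ωB97M-V/def2-TZVP//B3LYP-D3(BJ)/def2-SVP in the gas phase.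

The next kind is enthalpy. I write down a 16.7 kcal/mol barrier in enthalpy above the reactant at its lowest located minimum at ωB97M-V/def2-TZVP//B3LYP-D3(BJ)/def2-SVP in the gas phase.

The quantity I turn to now is the one that enters the rate constant in transition-state theory: the difference between the transition state and the reactant in the thermodynamic potential for constant temperature and pressure.

I take every mode as harmonic and get an 18.5 kcal/mol barrier in free energy (harmonic, 1 atm) above the reactant at its lowest located minimum at ωB97M-V/def2-TZVP//B3LYP-D3(BJ)/def2-SVP in the gas phase.

I move on to the low modes. Their treatment brings a 17.9 kcal/mol barrier in free energy (low modes after Grimme, 1 atm) above the reactant at its lowest located minimum at ωB97M-V/def2-TZVP//B3LYP-D3(BJ)/def2-SVP in the gas phase.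

The standard state is my last switch. The harmonic route then brings an 18.5 kcal/mol barrier in free energy (harmonic, 1 M) above the reactant at its lowest located minimum at ωB97M-V/def2-TZVP//B3LYP-D3(BJ)/def2-SVP in the gas phase. The route with treated low modes brings a 17.9 kcal/mol barrier in free energy (low modes after Grimme, 1 M) above the reactant at its lowest located minimum at ωB97M-V/def2-TZVP//B3LYP-D3(BJ)/def2-SVP in the gas phase.

On to the starting point of the count. The minimum at the reactant end of the path is a starting point of its own. Counted from there, I have an 18.0 kcal/mol barrier in electronic energy above the minimum at the reactant end of the path at ωB97M-V/def2-TZVP//B3LYP-D3(BJ)/def2-SVP in the gas phase.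

Where does the step lead? The product carries the acyl group on O6 and a ketone at C5.

The step has a 0.1 kcal/mol reaction energy in electronic energy between the minima at the two ends of the path at ωB97M-V/def2-TZVP//B3LYP-D3(BJ)/def2-SVP in the gas phase.

It also has a 0.3 kcal/mol reaction energy in electronic energy between the minima at the two ends of the path at B3LYP-D3(BJ)/def2-SVP in the gas phase.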